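`CC(C)C[C:5]([C:8](C)=[O:7])=[C:3]=[O:9].C[C:1]#[CH:10]>>CC(C)C[c:5]1[c:8](C)[o:7][c:1](C)[cH:10][c:3]1=[O:9]`

`CC(C)C[C:5]([C:8](C)=[O:7])=[C:3]=[O:9].CO[C:1]#[CH:10]>>CO[c:1]1[o:7][c:8](C)[c:5](CC(C)C)[c:3](=[O:9])[cH:10]1`

Read from left to right, both reactions drawn here are of one class: each is a [4+2] cycloaddition of an alpha-oxoketene with an alkyne to a 4H-pyran-4-one.

In the methyl member and the methoxy member alike, the ketene partner is one and the same molecule. Its ketene unit is the chain O9, C3, C5, with a double bond between each pair of neighbours. C5 also bears an isobutyl group and the carbonyl carbon C8, which carries a methyl group and the carbonyl oxygen O7. The other partner in each member is a terminal alkyne, with hydrogen on C10 and a triple bond between C10 and C1.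

The same changes are drawn for both members. Two bonds form, O7-C1 and C3-C10, and no bond breaks. C1-C10 drops from a triple to a double bond. O7-C8 and C5-C3 each drop to a single bond, and C8-C5 rises to a double bond.

The one group that differs stands on C1, an atom that gains a bond: a methyl group in the methyl member, and a methoxy group, bound through its oxygen, in the methoxy member. Each product is a six-membered ring of five carbons and one oxygen, with a ketone on the ring carbon opposite that oxygen. The changed group stays on a ring carbon next to the ring oxygen.

At 1.0 kcal/mol or less a gap counts as too close to call; both media are asked on one set of geometries, optimised in the gas phase; the numbers compared are electronic energies at B3LYP-D3(BJ)/def2-SVP; the two barriers have one kind of zero: the separated molecules.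

In the gas phase, the methyl member has a barrier of 15.9 kcal/mol and the methoxy member one of 7.2 kcal/mol: the methoxy member has the lower one, by 8.7 kcal/mol.

The methyl member's barrier stands at 17.9 kcal/mol and the methoxy member's at 9.7 kcal/mol in a conductor-like polarizable continuum model of acetonitrile; between the two lies a gap of 8.2 kcal/mol, the methoxy member being the lower.

The barriers move by +2.0 kcal/mol for the methyl member and by +2.5 kcal/mol for the methoxy member between the gas phase and the conductor-like model of acetonitrile; the methoxy member's barrier less the methyl member's makes a gap of -8.7 kcal/mol before the change and of -8.2 kcal/mol after, a move of 0.5 kcal/mol.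

Among 299 counted pairs that 216 reactions of the class form, a barrier's move has a median size of 2.6 kcal/mol, a gap's move one of 0.4 kcal/mol, and eight of ten gaps move by no more than 0.7 kcal/mol; where the gap is called in the gas phase, in 196 pairs, the order holds in the conductor-like model of acetonitrile in 170, turns in 2 and is too close to call in 24; this pair is one of those counted.

Turning to a further pair of the class, the gap in the gas phase stands for the gap in the conductor-like model of acetonitrile, give or take 0.7 kcal/mol in eight cases of ten; a barrier by itself moves by 2.6 kcal/mol in the median, at least twice as far as a gap (0.4 kcal/mol); how true the continuum model is lies outside these numbers.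

This pair's own move of the gap, 0.5 kcal/mol, lies within the 0.7 kcal/mol of eight in ten; and the order stands: the lower barrier is the methoxy member's in the gas phase and in the conductor-like model of acetonitrile.

How often such an estimate holds was counted on some computed cases of the class; for further cases it may hold less often.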